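`C/[C:8]([CH3:4])=[C:1](\c1ccc(Br)cc1)[CH:7]=[O:9]`

A: Read the reactant as drawn. C8 carries two methyl groups, one of them C4, which holds H4, and C8 is double-bonded to C1. C1 carries a bromophenyl ring and the aldehyde carbon C7, and C7 is double-bonded to O9, which has no hydrogen on it.

B: And the step itself?

A: `C/[C:8]([CH3:4])=[C:1](\c1ccc(Br)cc1)[CH:7]=[O:9]>>C[C:8](=[CH2:4])/[C:1](c1ccc(Br)cc1)=[CH:7]\[OH:9]`

B: What class does that make it?

A: As drawn, from left to right, this step is a [1,5] sigmatropic shift of hydrogen from a methyl group, cis to the carbonyl group, to the oxygen of an enone or enal, giving a dienol.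

B: Which bonds are involved?

A: H4-C4 breaks and H4-O9 forms. C4-C8 rises to a double bond and C8-C1 drops to a single bond. C1-C7 rises to a double bond and C7-O9 drops to a single bond.

B: Where was the saddle point found?

A: The saddle point and the minima on both sides were optimised at B3LYP-D3(BJ)/def2-SVP in the gas phase. Every other level here is a single point on those geometries. Unless something else is named, an energy here is an electronic energy at B3LYP-D3(BJ)/def2-SVP in the gas phase, and a barrier is counted from the reactant at its lowest located minimum.

B: How far does the barrier differ from level to level, and how far does the reaction energy? Take the shifts of the barrier first, beginning with B3LYP/def2-SVP.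

A: Set against B3LYP-D3(BJ)/def2-SVP, B3LYP/def2-SVP//B3LYP-D3(BJ)/def2-SVP moves the barrier, counted from the reactant at its lowest located minimum, by 0.2 kcal/mol, which counts as about the same, both in electronic energy in the gas phase.

B: And the other two basis sets, B3LYP-D3(BJ)/6-31G(d) and B3LYP-D3(BJ)/def2-TZVP?

A: Set against B3LYP-D3(BJ)/def2-SVP, B3LYP-D3(BJ)/6-31G(d)//B3LYP-D3(BJ)/def2-SVP raises the barrier, counted from the reactant at its lowest located minimum, by 3.7 kcal/mol, both in electronic energy in the gas phase. Next, set against B3LYP-D3(BJ)/def2-SVP, B3LYP-D3(BJ)/def2-TZVP//B3LYP-D3(BJ)/def2-SVP raises the barrier, counted from the reactant at its lowest located minimum, by 1.2 kcal/mol, both in electronic energy in the gas phase.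

B: What does PBE0-D3(BJ)/def2-SVP do to it?

A: Set against B3LYP-D3(BJ)/def2-SVP, PBE0-D3(BJ)/def2-SVP//B3LYP-D3(BJ)/def2-SVP lowers the barrier, counted from the reactant at its lowest located minimum, by 1.7 kcal/mol, both in electronic energy in the gas phase.

B: Now the barriers themselves, in that order, with the geometry's own level in front.

A: On the geometries optimised at B3LYP-D3(BJ)/def2-SVP, the saddle point's and those of the minima on both sides, the barrier in electronic energy above the reactant at its lowest located minimum in the gas phase comes to 25.4 kcal/mol at B3LYP-D3(BJ)/def2-SVP, 25.6 kcal/mol at B3LYP/def2-SVP, 29.1 kcal/mol at B3LYP-D3(BJ)/6-31G(d), 26.6 kcal/mol at B3LYP-D3(BJ)/def2-TZVP and 23.7 kcal/mol at PBE0-D3(BJ)/def2-SVP.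

B: And the reaction energies?

A: The step carries an 8.0 kcal/mol reaction energy at B3LYP-D3(BJ)/def2-SVP in the gas phase, in electronic energy, between the reactant and the product, each at its lowest located minimum. Next comes an 8.3 kcal/mol reaction energy at B3LYP/def2-SVP//B3LYP-D3(BJ)/def2-SVP in the gas phase, in electronic energy, between the reactant and the product, each at its lowest located minimum. After that stands an 11.7 kcal/mol reaction energy at B3LYP-D3(BJ)/6-31G(d)//B3LYP-D3(BJ)/def2-SVP in the gas phase, in electronic energy, between the reactant and the product, each at its lowest located minimum. Then comes a 7.1 kcal/mol reaction energy at B3LYP-D3(BJ)/def2-TZVP//B3LYP-D3(BJ)/def2-SVP in the gas phase, in electronic energy, between the reactant and the product, each at its lowest located minimum. The last of the five is a 7.4 kcal/mol reaction energy at PBE0-D3(BJ)/def2-SVP//B3LYP-D3(BJ)/def2-SVP in the gas phase, in electronic energy, between the reactant and the product, each at its lowest located minimum.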